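I start with the ring as drawn. The reactant `COC(=O)C[C:9]1=[CH:7][CH2:3][S:5](=O)(=O)[C:1]1(C)C` is a five-membered ring of four carbons and one sulfur. S5 carries two oxygens. On one side of S5 stands C1, which carries two methyl groups. On the other side stands C3, a methylene. C3 is bonded to C7, which has one hydrogen and a double bond to C9. C9 closes the ring to C1 and carries the side chain, a methylene joined to a methyl ester.

Now the step as drawn: `COC(=O)C[C:9]1=[CH:7][CH2:3][S:5](=O)(=O)[C:1]1(C)C>>COC(=O)C[C:9]([CH:7]=[CH2:3])=[C:1](C)C.O=[S:5]=O`. As drawn, from left to right, this step is a cheletropic loss of sulfur dioxide from a 3-sulfolene to a diene.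

I count the changes. C3-S5 breaks. C1-S5 breaks. S5 leaves with its two oxygens. C3-C7 rises to a double bond. C9-C1 rises to a double bond. C7-C9 drops to a single bond.

The saddle point and the minima on both sides were optimised at B3LYP-D3(BJ)/def2-SVP. Every other level here is a single point on those same structures. So I have two questions. What does each of the other levels do to the barrier? And how high is the barrier at each level?

The level is B3LYP-D3(BJ)/def2-SVP in the gas phase, the energies are given in electronic energy and a barrier is counted from the reactant at its lowest located minimum, unless something else is named.

I take the shifts now, beginning with the level whose name stays closest to the geometry's own. Going from B3LYP-D3(BJ)/def2-SVP to B3LYP/6-31G(d)//B3LYP-D3(BJ)/def2-SVP, in electronic energy in the gas phase, raises the barrier, counted from the reactant at its lowest located minimum, by 3.7 kcal/mol.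

Next I return to the original basis set and swap the functional. Going from B3LYP-D3(BJ)/def2-SVP to PBE0-D3(BJ)/def2-SVP//B3LYP-D3(BJ)/def2-SVP, in electronic energy in the gas phase, raises the barrier, counted from the reactant at its lowest located minimum, by 7.8 kcal/mol.

I keep that basis set and take a third functional. Going from B3LYP-D3(BJ)/def2-SVP to ωB97X-D/def2-SVP//B3LYP-D3(BJ)/def2-SVP, in electronic energy in the gas phase, raises the barrier, counted from the reactant at its lowest located minimum, by 9.9 kcal/mol.

Now that functional stays and the basis set changes. Going from B3LYP-D3(BJ)/def2-SVP to ωB97X-D/def2-TZVP//B3LYP-D3(BJ)/def2-SVP, in electronic energy in the gas phase, raises the barrier, counted from the reactant at its lowest located minimum, by 15.9 kcal/mol.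

One functional remains, on this same basis set. Going from B3LYP-D3(BJ)/def2-SVP to M06-2X/def2-TZVP//B3LYP-D3(BJ)/def2-SVP, in electronic energy in the gas phase, raises the barrier, counted from the reactant at its lowest located minimum, by 13.0 kcal/mol.

Now the barriers themselves, in the same order. I begin at the geometry's own level, where the step has a barrier of 20.2 kcal/mol at B3LYP-D3(BJ)/def2-SVP in the gas phase, in electronic energy, above the reactant at its lowest located minimum. Then comes a barrier of 23.9 kcal/mol at B3LYP/6-31G(d)//B3LYP-D3(BJ)/def2-SVP in the gas phase, in electronic energy, above the reactant at its lowest located minimum. The swapped functional brings a barrier of 28.0 kcal/mol at PBE0-D3(BJ)/def2-SVP//B3LYP-D3(BJ)/def2-SVP in the gas phase, in electronic energy, above the reactant at its lowest located minimum. The third functional brings a barrier of 30.1 kcal/mol at ωB97X-D/def2-SVP//B3LYP-D3(BJ)/def2-SVP in the gas phase, in electronic energy, above the reactant at its lowest located minimum. Its change of basis set leaves me with a barrier of 36.1 kcal/mol at ωB97X-D/def2-TZVP//B3LYP-D3(BJ)/def2-SVP in the gas phase, in electronic energy, above the reactant at its lowest located minimum. The remaining level closes the series with a barrier of 33.2 kcal/mol at M06-2X/def2-TZVP//B3LYP-D3(BJ)/def2-SVP in the gas phase, in electronic energy, above the reactant at its lowest located minimum.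

One more question: what lies between the two sides of the step, with the diene and sulfur dioxide apart? I use the same order. The step has a reaction energy of 12.8 kcal/mol at B3LYP-D3(BJ)/def2-SVP in the gas phase, in electronic energy, between the separate, relaxed molecules of the two sides. Then comes a reaction energy of 5.6 kcal/mol at B3LYP/6-31G(d)//B3LYP-D3(BJ)/def2-SVP in the gas phase, in electronic energy, between the separate, relaxed molecules of the two sides. I note a reaction energy of 23.6 kcal/mol at PBE0-D3(BJ)/def2-SVP//B3LYP-D3(BJ)/def2-SVP in the gas phase, in electronic energy, between the separate, relaxed molecules of the two sides. Next stands a reaction energy of 17.0 kcal/mol at ωB97X-D/def2-SVP//B3LYP-D3(BJ)/def2-SVP in the gas phase, in electronic energy, between the separate, relaxed molecules of the two sides. After it stands a reaction energy of 19.8 kcal/mol at ωB97X-D/def2-TZVP//B3LYP-D3(BJ)/def2-SVP in the gas phase, in electronic energy, between the separate, relaxed molecules of the two sides. The series ends with a reaction energy of 20.2 kcal/mol at M06-2X/def2-TZVP//B3LYP-D3(BJ)/def2-SVP in the gas phase, in electronic energy, between the separate, relaxed molecules of the two sides.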